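Notes to self on the ring closure `C/[C:3]([N:4]=[C:5]=N)=[C:2](\C)O>>[H]/N=[C:5]1/[N:4]=[C:3](C)[C:2]1(C)O`. What the forecaster could see: the two drawn structures, the list of bonds that change, the method and the medium. What it could not see: any energy, any distance, any bond order from the calculation.

Reading the structures first. The reactant `C/[C:2](O)=[C:3](\C)[N:4]=[C:5]=N` carries a hydroxyl group and a methyl group on C2, a methyl group on C3, and a cumulated chain of nitrogen, carbon and nitrogen that starts at N4 and runs through C5. In the product `[H]/N=[C:5]1/[N:4]=[C:3](C)[C:2]1(C)O` the atoms C2, C3, N4 and C5 make a ring of four. C2-C5 forms. C2-C3 drops to a single bond, C3-N4 rises to a double bond, and N4-C5 drops to a single bond. The hydroxyl hydrogen stays on oxygen, and the outer nitrogen remains doubly bonded to C5, now outside the ring.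

The forecast. The forecaster reasoned that the hydroxyl group on C2 and the nitrogen on C3 should make C2 a good donor, though it was mistaken about the hydroxyl group, which pushes π density toward the far carbon, C3. It reasoned that C5 should be a good acceptor, since both neighbouring nitrogens could take up developing negative charge. This polar pairing was expected to make the barrier smaller than that of a nonpolar four-centre closure. Against that, the forecaster argued that bending a linear cumulene and a flat enol into a small ring should cost energy. The forecaster held that the product should be roughly level with the reactant or somewhat above it, and that this would push the transition state toward the product side. It reasoned that the ring would have to be folded already at the top, so the new bond should be considerably developed there, and it guessed a correspondingly short C2-C5 distance.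

Now the calculation, geometry first. The saddle point has a single imaginary frequency of 664i cm-1, and along the path the bonds change in one stage. The calculation gives C2-C5 measuring 2.06 Å at the transition state, to be set beside C2-C5 measuring 1.56 Å at the product end of the path. A convention before going on: by bond order is meant the Wiberg bond order in the IAO basis, by charge the IAO charge, at B3LYP-D3(BJ)/def2-SVP. The calculation gives a bond order of 0.44 for C2-C5 at the transition state, and C2-C5 has made 44% of its change in bond order. Around the rest of the ring it gives a bond order of 1.24 for C2-C3, a bond order of 1.38 for C3-N4 and a bond order of 1.36 for N4-C5.

Then the energies, with the convention: unless something else is named, an energy here is an electronic energy at M06-2X/def2-TZVP on geometries from B3LYP-D3(BJ)/def2-SVP in the gas phase, and a barrier is counted from the minimum at the reactant end of the path. The calculation gives a barrier of 55.0 kcal/mol in electronic energy above the minimum at the reactant end of the path at M06-2X/def2-TZVP//B3LYP-D3(BJ)/def2-SVP in the gas phase. For the step as a whole it gives a reaction energy of 16.2 kcal/mol in electronic energy between the minima at the two ends of the path at M06-2X/def2-TZVP//B3LYP-D3(BJ)/def2-SVP in the gas phase.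

The verdicts, item by item. On the distance: the blind forecast of 2.02 Å for C2-C5 at the transition state came out 0.04 Å too short, which counts as a hit. On the place of the saddle point along the path: the blind forecast that the transition state would be late does not hold: this is a central transition state. On the height: the blind forecast of 30.0 kcal/mol for the barrier in electronic energy above the minimum at the reactant end of the path at M06-2X/def2-TZVP//B3LYP-D3(BJ)/def2-SVP in the gas phase came out 25.0 kcal/mol too low.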